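A: How high is the barrier for this amide to turn?

B: Take the drawing first. `n1(-c2ccc(cc2)F)c2c[cH:1][c:2]([C:5](=[O:4])[N:7]3[CH2:3]C([CH2:6]3)N3CCN(C(c4ncsc4)=O)CC3)cc2cc1` The moving part is C5-N7, the bond from the carbonyl carbon C5 to the azetidine nitrogen N7. The step is a rotation about the bond from carbon to nitrogen in a tertiary amide. On one side, C5 carries O4 and the indole carbon C2, and the indole nitrogen bears a fluorophenyl group. On the other side, N7 sits in the azetidine between the methylenes C3 and C6. The far ring carbon holds a piperazine, whose other nitrogen bears a thiazole carbonyl group. No bond forms or breaks on the way.

A: What changes between the two ends, then?

B: C3 and C6 trade places: C3 is on the side of O4 in the starting form, C6 in the final form. C3 and C6 are alike in the drawing, so any gap between the ends comes from the shape of the rest.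

A: Where do the figures come from?

B: Behind both energies and geometries stands OrbMol v2, which is a neural network potential.

A: Before we open them, what did the blind forecast say?

B: The forecaster saw the ring methylenes swap across the carbonyl and took the outcome for essentially the same structure or its mirror-related twin, with only ring puckering and the aryl twist left to separate the ends. The forecaster reckoned that the ends would come out almost level. For the barrier, the forecaster reasoned that the azetidine pinned its methylenes back, leaving the starting amide with little crowding and the saddle with little relief to gain. The aryl group, in the forecaster's view, conjugated with the carbonyl and competed with donation from nitrogen, which pointed below the barrier of simple alkyl amides. The strained ring nitrogen was judged ready to pyramidalise at the saddle, and with nothing around the molecule, the polar starting form got no extra stabilisation. Those reasons together led the forecaster to a moderate barrier. At the saddle, the forecaster pictured nitrogen pyramidal and out of conjugation with the carbonyl, with the axis stretched to a near-single bond.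

A: What did the calculation give for the barrier?

B: Gas-phase electronic energy is meant, measured from the starting form. The path crosses a saddle point 15.5 kcal/mol above the start. The barrier comes from one starting conformer. The guess of 13.8 kcal/mol for the barrier lay 1.7 kcal/mol too low.

A: And the two ends?

B: The end lies 4.1 kcal/mol above the start, which leaves 11.4 kcal/mol for the reverse step. On end minus start the forecaster gave 0.0 kcal/mol, which is 4.1 kcal/mol too low.

A: What happens along the axis itself?

B: C5-N7 goes from 1.37 Å in the starting form to 1.44 Å at the top of the barrier and to 1.37 Å in the final form. For the axis at the saddle point the guess, 1.44 Å, equals what was computed. C5-O4 passes from 1.22 Å in the starting form to 1.21 Å at the top of the barrier and to 1.22 Å in the final form. The sum of the three bond angles at N7 goes from 340° in the starting form to about 320° at the top of the barrier and to 343° in the final form.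

A: How do the ring methylenes travel around the carbonyl?

B: At the top of the barrier the torsion O4-C5-N7-C3 comes to 53°; it is about -20° in the starting form and about 140° in the final form. The torsion angle O4-C5-N7-C6 moves from about -140° in the starting form to -49° at the top of the barrier and to about 15° in the final form. At the top of the barrier both groups on N7 lean toward O4, one on each face of the carbonyl plane.

A: Does the indole stay put meanwhile?

B: C5-C2 turns as well on the way. In the starting form the tilt about C5-C2, counted from flat, is about 35°, at the top of the barrier about 0°, in the final form about 30°.

A: What stands behind those energies?

B: The potential aims to copy ωB97M-V in def2-TZVPD.

A: Was any other route over the top examined?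

B: Only one of the two ways over the top was calculated.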